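`FC(F)[C:1]1=[C:6](Cl)[C:3](=[O:4])[C:10](=[O:9])[O:5]1`

I start with what is drawn. The reactant is a five-membered ring. C10 carries the carbonyl oxygen O9 and is bonded to O5 and to C3. C3 carries a second carbonyl oxygen, O4. C6, next to C3, bears the chlorine. C1, next to O5, bears the difluoromethyl group. C1 and C6 share the ring's double bond.

I write the step down: `FC(F)[C:1]1=[C:6](Cl)[C:3](=[O:4])[C:10](=[O:9])[O:5]1>>[O+:9]#[C-:10].FC(F)[C:1](=[O:5])[C:6](Cl)=[C:3]=[O:4]`

As drawn, from left to right, this step is a loss of carbon monoxide from a furan-2,3-dione to an alpha-oxoketene.

I read the bonds off the drawing. Two bonds break, O5-C10 and C10-C3, and both sit at C10. That carbon leaves with O9 as carbon monoxide, and C10-O9 rises to a triple bond. O5-C1 rises to a double bond. C3-C6 rises to a double bond. C6-C1 drops to a single bond.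

Now I take up what a forecaster made of these structures. The forecaster reasoned that C10-C3 should be the weakest bond in the ring because it links two carbonyl carbons. The forecaster judged that O5-C10 would resist stretching because O5 would donate into the C10 carbonyl. C10-C3 should therefore lengthen first, and O5-C10 should let go only beyond the transition region. The path should then run in two stages around a single saddle. The forecaster reasoned that the weak bond would go first and the other would stay largely intact at the saddle, so the transition state should sit midway. The forecaster expected the chlorine and the difluoromethyl group to lower the barrier somewhat by stabilising the developing ketene and ketone.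

I turn to the calculation. What follows is electronic energy at B3LYP-D3(BJ)/def2-SVP in the gas phase wherever nothing else is named, with each barrier counted from the minimum at the reactant end of the path. The bond orders are of Wiberg's kind, in the IAO basis and the charges are IAO charges.

I watch O5-C10 and C10-C3 along the computed path. 24% into the stretch of the path in which the bonds change, the electronic energy at B3LYP-D3(BJ)/def2-SVP in the gas phase stands at 20.0 kcal/mol above the minimum at the reactant end of the path; O5-C10 is 1.85 Å long (bond order 0.47), C10-C3 is 1.71 Å long (0.73).

Do the two bonds change together or one after the other? The blind forecast that C10-C3 would change before O5-C10 along the path does not hold: along the path O5-C10 changes before C10-C3. In figures, O5-C10 is half changed at 22% of the stretch of the path in which the bonds change, and C10-C3 is half changed at 45% of that stretch.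

As to the shape of the profile, the blind forecast that the path would run in two stages does not hold: the path has a single stage.

Where does the transition state lie? The transition state comes at 51% of the stretch of the path in which the bonds change. The blind forecast that the transition state would be central does not hold: judged by how far the bond changes have come, the transition state is late.

I want the climb in one number now. The calculation gives a barrier in electronic energy above the minimum at the reactant end of the path at B3LYP-D3(BJ)/def2-SVP in the gas phase that comes to 28.0 kcal/mol. Beside it stands a barrier in electronic energy above the minimum at the reactant end of the path at ωB97M-V/def2-TZVP//B3LYP-D3(BJ)/def2-SVP in the gas phase that comes to 27.9 kcal/mol. The blind forecast of 31.0 kcal/mol for the barrier in electronic energy above the minimum at the reactant end of the path at B3LYP-D3(BJ)/def2-SVP in the gas phase was 3.0 kcal/mol too high.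

Then I check O5-C10 and C10-C3 once more. 97% into the stretch of the path in which the bonds change, the electronic energy at B3LYP-D3(BJ)/def2-SVP in the gas phase stands at 24.1 kcal/mol above the minimum at the reactant end of the path; O5-C10 is 2.51 Å long (bond order 0.06), C10-C3 is 2.66 Å long (0.06).

The point at 97% of that stretch is not the path's end: its energy stands 5.2 kcal/mol above the minimum at the product end of the path. The step comes to an 18.9 kcal/mol reaction energy in electronic energy between the minima at the two ends of the path at B3LYP-D3(BJ)/def2-SVP in the gas phase.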